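The forecaster saw the drawn structures, the bonds that change, the level and the medium. It saw no number of the calculation: no energy, no distance, no bond order. The step as drawn is `CO[C@H:9]1[C:4](=O)[CH:3]=[C:1]1C[Si](C)(C)C>>CO/[CH:9]=[C:1](\C[Si](C)(C)C)[CH:3]=[C:4]=O`. The step drawn here, read from left to right, is an electrocyclic ring opening of a cyclobutenone to a vinylketene.

The reactant is a four-membered ring made of C9, C4, C3 and C1. C4 is the carbonyl carbon. C9 carries a hydrogen and the methoxy group. C1 carries the trimethylsilylmethyl group and is joined to C3 by the double bond of the ring. On the way to the product the ring bond C4-C9 breaks. C4-C3 rises to a double bond, which leaves C4 as the central carbon of the ketene. C1-C9 rises to a double bond, and C3-C1 drops to a single bond.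

The forecaster reasoned that the four-membered ring would give up energy as it opened. It reasoned that the methoxy group on C9 would assist the breaking of C4-C9. The forecaster judged the trimethylsilylmethyl group on C1 to be mainly a spectator. The forecaster argued that nothing on the side of C4 would impede the bond breaking. The forecaster concluded that these features together would keep the barrier down. For the transition state the forecaster pictured a stretched C4-C9 bond and a partly twisted ring. It expected a central transition state because the twist would already be well developed there.

The path itself is the first thing to establish. Along the path the bonds change in one stage, and the saddle point on it has a single imaginary frequency of 537i cm-1.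

Attaching a height to this saddle point needs a convention: the level is ωB97M-V/def2-TZVP//B3LYP-D3(BJ)/def2-SVP in the gas phase and the energies are given in electronic energy, unless something else is named; a barrier is counted from the minimum at the reactant end of the path. The calculation gives a barrier of 25.3 kcal/mol in electronic energy above the minimum at the reactant end of the path at ωB97M-V/def2-TZVP//B3LYP-D3(BJ)/def2-SVP in the gas phase. The blind forecast of 26.0 kcal/mol for the barrier in electronic energy above the minimum at the reactant end of the path at ωB97M-V/def2-TZVP//B3LYP-D3(BJ)/def2-SVP in the gas phase was 0.7 kcal/mol too high, which counts as a hit. Across the whole step the computed balance is a reaction energy of 2.3 kcal/mol in electronic energy between the minima at the two ends of the path at ωB97M-V/def2-TZVP//B3LYP-D3(BJ)/def2-SVP in the gas phase.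

The geometry comes next, and the bond that breaks is the one to examine. The optimised structures have C4-C9 measuring 1.57 Å at the reactant end of the path and C4-C9 measuring 2.09 Å at the transition state. On that distance, the forecast of 2.10 Å for C4-C9 was 0.01 Å too long, which counts as a hit.

The electronic description of the saddle point takes up charges and bond orders: bond orders are Wiberg bond orders in the IAO basis and charges are IAO charges, at B3LYP-D3(BJ)/def2-SVP. At the two ends of the breaking bond, the calculation assigns a charge of 0.35 e on C4 at the reactant end of the path and a charge of 0.35 e on C4 at the transition state. The other end has a charge of 0.03 e on C9 at the reactant end of the path and a charge of -0.03 e on C9 at the transition state.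

The four bonds on the list can then be read at the saddle point. The saddle point has a C4-C9 bond order of 0.41, beside a C4-C3 bond order of 1.37. The pair around C1 shows a C1-C9 bond order of 1.27 and a C3-C1 bond order of 1.34. C4-C9 has made 56% of its change in bond order. The blind forecast that the transition state would be central holds: the transition state is central.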